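`C/[N:9]=[N+:4](\C)[N-:1]C.C[Se][CH:2]=[CH2:6]>>C[Se][C@H:2]1[N:1](C)[N:4](C)[N:9](C)[CH2:6]1`

`C/[N:9]=[N+:4](\C)[N-:1]C.N#CC[CH:2]=[CH2:6]>>C[N:9]1[N:4](C)[N:1](C)[C@H:2](CC#N)[CH2:6]1`

The two reactions shown share their class: either one, taken from left to right as drawn, is a 1,3-dipolar cycloaddition of an azimine to an alkene.

The single change between the two structures lies on C2 of the alkene: the methylseleno member carries a methylseleno group there, the cyanomethyl member a cyanomethyl group. The left-hand side of each reaction holds two separate molecules. One is the azimine, a chain of the three nitrogen atoms N9, N4 and N1, each bearing a methyl group, with N9 doubly bonded to N4, a formal positive charge on N4 and a formal negative charge on N1. The other is the alkene, in which C2 is doubly bonded to the terminal methylene carbon C6. The right-hand side of each reaction is one neutral molecule with a five-membered ring, running N1, N4, N9, C6, C2. Two bonds are new there: N9-C6 and N1-C2. N9-N4 drops to a single bond, C6-C2 drops to a single bond, and the formal charges are gone. The changed group stands on C2 on both sides, and C2 is an atom whose bonds change. In the methylseleno member, selenium is attached directly to C2. In the cyanomethyl member, a methylene carbon is attached to C2, and the cyano group stands one atom further off.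

One definition serves both members: right-hand side less left-hand side, taken between the separate, relaxed molecules of the two sides; reaction energies are ranked with their signs, the more negative being the lower, and not ranked at 1.0 kcal/mol or less apart; what is compared throughout is the electronic reaction energy at B3LYP-D3(BJ)/def2-SVP; structures are not part of the comparison: reactants and products are the gas-phase ones in both media.

The methylseleno member's reaction energy in the gas phase amounts to -32.1 kcal/mol, the cyanomethyl member's to -34.4 kcal/mol, so that the cyanomethyl member lies 2.3 kcal/mol lower.

In a conductor-like polarizable continuum model of toluene the methylseleno member shows a reaction energy of -29.9 kcal/mol, the cyanomethyl member one of -32.6 kcal/mol: a difference of 2.7 kcal/mol, and the cyanomethyl member lies lower.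

The difference, the cyanomethyl member's reaction energy less the methylseleno member's, is itself a reaction energy: that of a formal exchange, the cyanomethyl member's reaction run forwards and the methylseleno member's run backwards.

Putting the conductor-like model of toluene in place of the gas phase shifts the methylseleno member's reaction energy by +2.2 kcal/mol and the cyanomethyl member's by +1.8 kcal/mol; the difference between the two changes by 0.4 kcal/mol, from -2.3 kcal/mol to -2.7 kcal/mol.

For this class the count runs over 289 pairs, which draw on 214 reactions: 0.5 kcal/mol is the median size of a difference's change, 3.3 kcal/mol that of a reaction energy's shift; in eight pairs out of ten the change is 0.9 kcal/mol or less; for the 224 pairs that can be ranked in the gas phase, the ranking in the conductor-like model of toluene is the same in 207, reversed in none and too close to call in 17; this pair is part of that count.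

For a pair of the class that was not counted, the difference in the gas phase is kept as the estimate in the conductor-like model of toluene, with 0.9 kcal/mol either way covering eight cases out of ten; of the 224 ranked pairs the ranking survives in 207; the 0.5 kcal/mol of a difference compares with 3.3 kcal/mol for a reaction energy on its own: at least double; whether the continuum model is right in itself, these counts do not say.

This pair: a change of 0.4 kcal/mol in the difference, within the 0.9 kcal/mol that covers eight pairs in ten; and the cyanomethyl member keeps the lower reaction energy from the gas phase to the conductor-like model of toluene.

How often such an estimate holds was counted on some computed cases of the class; for further cases it may hold less often.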